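How far along its path does the saddle point of this step lie, and does that go with other steps of its class?

Let us begin at the reactant end of the path, before any bond has started to change, where both molecules are still whole. The reaction as drawn is `[CH3:5][OH:6].Fc1ccc([C:7](C2CC2)=[O:2])cc1>>[CH2:5]=[O:6].Fc1ccc([C@H:7](C2CC2)[OH:2])cc1`. On the left stand methanol and a ketone; on the right stand formaldehyde and a secondary alcohol. As drawn, from left to right, this step is an uncatalysed transfer of two hydrogens from an alcohol to a carbonyl group.

Take the methanol. Its carbon, C5, carries three hydrogens, and H5 is one of them. C5 bears no group other than those hydrogens and the oxygen O6. O6 carries H6.

Now take the ketone. Its carbonyl carbon, C7, is doubly bonded to O2, and neither of these two atoms carries a hydrogen. C7 bears a cyclopropyl group and a fluorophenyl group. The cyclopropyl group is a ring of three carbons. The phenyl group is a ring of six carbons, with the fluorine para to the link to the carbonyl carbon.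

Now follow the two hydrogens. H5 passes from carbon to carbon: H5-C5 breaks and H5-C7 forms. H6 passes from oxygen to oxygen: O6-H6 breaks and H6-O2 forms. That makes two bonds that form and two that break, all in the same step, and the step has one saddle point.

The two remaining bonds between heavy atoms change in order. C5-O6 rises to a double bond, which turns the methanol into formaldehyde. C7-O2 drops to a single bond, and O2 ends up as a hydroxyl oxygen carrying the former H6.

Count the neighbours as well. C5 goes from four neighbours to three, and C7 goes from three neighbours to four. The drawn carbon skeleton stays the same on both sides: the cyclopropyl ring, the fluorophenyl ring and the fluorine all appear in the product as they appear in the ketone. In the product, C7 carries four different groups: the former H5, the hydroxyl oxygen O2, the cyclopropyl group and the fluorophenyl group.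

A bond's progress is the share made of its change in Wiberg bond order from end to end of the path; the energies, electronic, in the gas phase, at B3LYP-D3(BJ)/def2-SVP, count from the complex of the two partners. This step's barrier is 37.4 kcal/mol and its reaction energy +17.1 kcal/mol. The saddle point has H5-C7 at 1.36 Å (bond order 0.45), H6-O2 at 1.11 Å (bond order 0.53), H5-C5 at 1.34 Å (bond order 0.47) and O6-H6 at 1.29 Å (bond order 0.34). 56%: so far, on the mean, the four forming and breaking bonds have come at the saddle point; over 40 steps of the class, computed alike, the median is 51%, and the middle eight tenths run from 47% to 54%: this step lies over the upper end of that span. Cut in two at their median reaction energy, +5.8 kcal/mol, these steps part so: the less uphill half has its saddle points at a median of 50%, the other half at 53%: in this class the bonds have come less far at the saddle points of the less uphill steps; this step is of the more uphill half. Beside two other classes computed alike, from the most downhill on, each with its median reaction energy and the median of how far the bonds have come at its saddle points: 123 steps of the kind a 1,3-dipolar cycloaddition of an azomethine ylide to an alkyne: -67.2 kcal/mol, 21%; 56 steps of the kind a 1,3-shift of a silyl group from carbon to oxygen: -7.7 kcal/mol, 54%; this step's own class, 40 steps: +5.8 kcal/mol, 51%. Eight of ten or more of the steps of this step's class keep within 4 points of its median; allow for as much on a next step of the class; less far the less uphill that next step is.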